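How high is the barrier to turning the acetamide on this molecule? Here is the drawing: `Cc1nn(-c2ccccc2)c2nc(OCc3ccccc3F)c(-c3nc([NH2:8])[c:1]([NH:5][C:4](=[O:2])[CH3:6])[c:3](N)n3)cc12`. On the left sits a fused pyrazole and pyridine. The pyrazole carries a methyl group and, on a ring nitrogen, a phenyl group. The pyridine carries a benzyloxy group with fluorine on its ring, and beside that a pyrimidine joined through the carbon between its ring nitrogens. On that pyrimidine, amino groups flank C1 on both sides: one sits on C3, and the other carries H8. C1 holds N5, N5 holds H5 and C4, and C4 holds O2 and the methyl carbon C6.

The step is a turn around the carbon-nitrogen bond of an N-aryl amide. The axis is C4-N5, with the pyrimidine on one end and the carbonyl and methyl on the other. The neural network potential OrbMol v2 supplied energies and geometries.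

The drawing leaves several things open. Which atoms face O2 at each end of the turn? Does N5 stay in one plane with its neighbours at the saddle? Does the bond to the ring join in? Does H8 ever reach O2?

Start with the torsions. The side of O2 is held by H5 in the form it leaves and by C1 in the form it reaches. The torsion angle O2-C4-N5-H5 is about 0° in the form it leaves, 69° in the transition state and about 175° in the form it reaches. The torsion angle O2-C4-N5-C1 is about 180° in the form it leaves, -56° in the transition state and about 0° in the form it reaches. At the saddle point H5 and C1 straddle the carbonyl plane and lean toward O2.

Now the bonds at the carbonyl carbon. C4-N5 is 1.38 Å in the form it leaves, 1.45 Å at the transition state and 1.36 Å in the form it reaches. In the form it leaves C4-O2 is 1.21 Å, at the transition state 1.20 Å, in the form it reaches 1.22 Å. At the transition state C4-C6 comes to 1.50 Å; it is 1.51 Å in the form it leaves and 1.51 Å in the form it reaches.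

Then the nitrogen and its ring. The angle sum at N5 is 360° in the form it leaves, about 335° in the transition state and 360° in the form it reaches. N5-C1 turns as well on the way, and the departure from flat about N5-C1 runs from about 90° through about 75° at the saddle to about 50°. The contact H8···O2 is 3.7 Å in the form it leaves, 2.1 Å at the saddle and 2.0 Å in the form it reaches.

The potential approximates ωB97M-V/def2-TZVPD. Now the energies, taken at the same three points. Counting starts at the starting minimum, with gas-phase electronic energy. The turn from the start demands a climb of 15.3 kcal/mol to the saddle point. The path was traced from a single initial conformer. The end lies at 0.0 kcal/mol against the start, which counts as level. Only one of the two paths over the top was computed.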